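Let us put the two structures side by side on the board, `[H]/N=[C:1](/[N:7]=[N:5]\[H])[C:6](C)=N` on the left and `[H]/N=[C-:1]/[N+:7](=[N:5]\[H])[C:6](C)=N` on the right, and read off what sits where. C1 is an imine carbon: it carries a double bond to a nitrogen that holds a hydrogen, a single bond to N7, and a single bond to C6. N7 is doubly bonded to N5, and N5 holds a hydrogen. C6 is the second imine carbon, with a methyl group and its own doubly bonded nitrogen.

On the right, C6 with its methyl group and its imine nitrogen sits on N7. So C6-N7 forms and C1-C6 breaks. C6 moves from one atom to its neighbour, and C1, C6 and N7 make up a ring of three atoms as it passes. In the drawing of the product N7 has a formal positive charge and three neighbours, while C1 has a formal negative charge and keeps only its imine nitrogen and N7.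

What do we want to know? How high is the climb? Where on the way does the top lie? And where do the two changing bonds stand at the points we stop at?

We need conventions on the board, so let us write them down once: energies are given in electronic energy at B3LYP-D3(BJ)/def2-SVP in the gas phase, unless something else is named, and a barrier is counted from the minimum at the reactant end of the path. Also, charges are IAO charges and bond orders are Wiberg bond orders in the IAO basis.

Now we walk along. As for the overall form, the path has a single stage. Our opening stop is on the reactant side, and the thing to look at there is the triangle: how close C6 has come to N7, and what is left between C6 and C1. The calculation gives that at 23% of the stretch of the path in which the bonds change the electronic energy at B3LYP-D3(BJ)/def2-SVP in the gas phase is 44.5 kcal/mol above the minimum at the reactant end of the path, with C6-N7 at 2.05 Å (bond order 0.11), C1-C6 at 1.73 Å (0.75).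

Where is the top? According to the calculation, the transition state comes at 50% of the stretch of the path in which the bonds change. For the new bond, C6-N7 is half changed at 50% of that stretch, and for the old one, C1-C6 is half changed at 41% of that stretch.

Next we go over to the product side and look at the same two distances again, now asking how much of a bond C6 still has to C1 and what it has to N7. The calculation gives that at 76% of the stretch of the path in which the bonds change the electronic energy at B3LYP-D3(BJ)/def2-SVP in the gas phase is 52.8 kcal/mol above the minimum at the reactant end of the path, with C6-N7 at 1.53 Å (bond order 0.83), C1-C6 at 2.13 Å (0.08).

That leaves the height of the climb. For the path we have just walked the calculation gives a barrier of 67.2 kcal/mol in electronic energy above the minimum at the reactant end of the path at B3LYP-D3(BJ)/def2-SVP in the gas phase. On the same geometries, the second method gives a barrier of 73.1 kcal/mol in electronic energy above the minimum at the reactant end of the path at ωB97M-V/def2-TZVP//B3LYP-D3(BJ)/def2-SVP in the gas phase.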